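Notes on this one, starting from the drawing: `CC(=O)O[CH2:4][C:3]1([Se@@:6](C)=[O:2])CCCC1>>CC(=O)O[CH:4]=[C:3]1CCCC1.C[Se:6][OH:2]`. C4 is a methylene carbon. It holds the acetate oxygen, H4 and a second hydrogen, and it is bonded to C3. C3 is a member of a five-membered carbon ring and carries the selenium, Se6. Se6 holds a methyl group and the doubly drawn oxygen O2.

Now the right-hand side. The small molecule `C[Se:6][OH:2]` has taken the selenium, its oxygen and H4 away, and `CC(=O)O[CH:4]=[C:3]1CCCC1` keeps the ring and the acetate group. Read bond by bond: H4-O2 forms, H4-C4 breaks, C3-Se6 breaks, Se6-O2 drops to a single bond, and C4-C3 rises to a double bond.

As drawn, from left to right, this step is a selenoxide syn elimination.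

How high is the saddle point of this step? What happens to that figure from one kind of energy to the next? And where does the count start?

Unless something else is named, an energy here is an electronic energy at ωB97M-V/def2-TZVP on geometries from B3LYP-D3(BJ)/def2-SVP in the gas phase and a barrier is counted from the reactant at its lowest located minimum.

For this saddle point the calculation finds a barrier that comes to 31.1 kcal/mol in electronic energy above the reactant at its lowest located minimum at ωB97M-V/def2-TZVP//B3LYP-D3(BJ)/def2-SVP in the gas phase. That is the bare electronic figure, the bottom rung of my ladder. What does each further term do to it?

With the zero-point term in, the computed figure is a barrier that comes to 27.1 kcal/mol in electronic energy with zero-point energy above the reactant at its lowest located minimum at ωB97M-V/def2-TZVP//B3LYP-D3(BJ)/def2-SVP in the gas phase. The barrier, counted from the reactant at its lowest located minimum, falls by 4.0 kcal/mol when electronic energy with zero-point energy takes the place of electronic energy at B3LYP-D3(BJ)/def2-SVP in the gas phase.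

Enthalpy is the next rung, and here the step has a barrier that comes to 26.9 kcal/mol in enthalpy above the reactant at its lowest located minimum at ωB97M-V/def2-TZVP//B3LYP-D3(BJ)/def2-SVP in the gas phase.

Free energy comes next, and the harmonic treatment yields a barrier that comes to 27.5 kcal/mol in free energy (harmonic, 1 atm) above the reactant at its lowest located minimum at ωB97M-V/def2-TZVP//B3LYP-D3(BJ)/def2-SVP in the gas phase. The barrier, counted from the reactant at its lowest located minimum, falls by 3.6 kcal/mol when free energy (harmonic, 1 atm) takes the place of electronic energy at B3LYP-D3(BJ)/def2-SVP in the gas phase. Treating the low modes after Grimme yields a barrier that comes to 27.3 kcal/mol in free energy (low modes after Grimme, 1 atm) above the reactant at its lowest located minimum at ωB97M-V/def2-TZVP//B3LYP-D3(BJ)/def2-SVP in the gas phase.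

The last rung is the standard state. The standard state of a dissolved species is the reference concentration at which its free energy is quoted. Changing over to that standard state, the harmonic treatment brings a barrier that comes to 27.5 kcal/mol in free energy (harmonic, 1 M) above the reactant at its lowest located minimum at ωB97M-V/def2-TZVP//B3LYP-D3(BJ)/def2-SVP in the gas phase. Grimme's treatment of the low modes on that standard state brings a barrier that comes to 27.3 kcal/mol in free energy (low modes after Grimme, 1 M) above the reactant at its lowest located minimum at ωB97M-V/def2-TZVP//B3LYP-D3(BJ)/def2-SVP in the gas phase.

Then the starting point. A single molecule goes in, so no complex of two partners enters the count. So far every count has begun at the zero named at the start. The path also has a minimum at its reactant end, a starting point of its own. How high is the saddle point from there? For that count the calculation has a barrier that comes to 27.1 kcal/mol in electronic energy above the minimum at the reactant end of the path at ωB97M-V/def2-TZVP//B3LYP-D3(BJ)/def2-SVP in the gas phase.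

Where does the step lead?

The path ends with a -8.0 kcal/mol reaction energy in electronic energy between the minima at the two ends of the path at ωB97M-V/def2-TZVP//B3LYP-D3(BJ)/def2-SVP in the gas phase. The calculation also carries a -11.1 kcal/mol reaction energy in electronic energy between the minima at the two ends of the path at B3LYP-D3(BJ)/def2-SVP in the gas phase.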